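`O=[C:6]([N:8]=[N+:5]=[N-:1])[C:3](F)(F)F>>[N:1]#[N:5].O=[C:6]=[N:8][C:3](F)(F)F`

`CO[CH:3](OC)[C:6](=O)[N:8]=[N+:5]=[N-:1]>>CO[CH:3](OC)[N:8]=[C:6]=O.[N:5]#[N:1]`

Taken from left to right as drawn, each of the two reactions is a Curtius rearrangement.

The single change between the two is the group on C6: the trifluoromethyl member carries a trifluoromethyl group there, the dimethoxymethyl member a dimethoxymethyl group. On the left-hand side of each reaction stands one molecule, an azide: C6 holds its carbonyl oxygen, the changed group and the nitrogen chain N8, N5, N1. On the right-hand side stand two molecules: a nitrogen molecule made of N1 and N5, and an isocyanate in which the changed group sits on N8. In both reactions the right-hand side has a new bond C3-N8, and the bonds C3-C6 and N8-N5 are lost. C6-N8 rises to a double bond, and N5-N1 rises to a triple bond. The changed group is joined through C3 on either side, to C6 on the left and to N8 on the right, and C3 is itself an atom whose bonds change. The three fluorine atoms of the trifluoromethyl member, and the hydrogen and two methoxy oxygens of the dimethoxymethyl member, stand on C3; the methyl carbons of the methoxy groups lie further off.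

What is compared throughout is the electronic reaction energy in the gas phase; lower means more negative or less positive, and a lower member is named only where the two differ by more than 1.0 kcal/mol; at neither level is a structure relaxed again: reactants and products stand as optimised at B3LYP-D3(BJ)/def2-SVP; for both members the reaction energy is taken between the separate, relaxed molecules of the two sides, right-hand side less left-hand side.

For the reaction energy at B3LYP/def2-SVP the calculation returns -57.9 kcal/mol for the trifluoromethyl member and -54.9 kcal/mol for the dimethoxymethyl member: a difference of 3.0 kcal/mol, and the trifluoromethyl member lies lower.

At B3LYP-D3(BJ)/def2-SVP the trifluoromethyl member shows a reaction energy of -55.3 kcal/mol, the dimethoxymethyl member one of -51.6 kcal/mol; the trifluoromethyl member's reaction energy is the lower of the two, by 3.7 kcal/mol.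

On paper, the dimethoxymethyl member's reaction forwards and the trifluoromethyl member's backwards add up to an exchange, whose energy is the dimethoxymethyl member's reaction energy less the trifluoromethyl member's.

Putting B3LYP-D3(BJ)/def2-SVP in place of B3LYP/def2-SVP shifts the trifluoromethyl member's reaction energy by +2.6 kcal/mol and the dimethoxymethyl member's by +3.3 kcal/mol; the difference was +3.0 kcal/mol and becomes +3.7 kcal/mol: a change of 0.7 kcal/mol.

Within the class (297 counted pairs from 203 reactions), by size, reaction energies shift by 3.1 kcal/mol in the median and differences change by 0.3 kcal/mol; eight in ten differences change by no more than 1.0 kcal/mol; a lower member is named at B3LYP/def2-SVP in 145 pairs; at B3LYP-D3(BJ)/def2-SVP that member stays lower in 126, gives way in none, and the call is too close in 19; the pairs counted for the class include this pair.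

On a further pair from this class, the difference at B3LYP/def2-SVP is kept as the estimate at B3LYP-D3(BJ)/def2-SVP, with 1.0 kcal/mol either way covering eight cases out of ten; of the 145 ranked pairs the ranking survives in 126; one reaction energy alone shifts by 3.1 kcal/mol in the median, at least double the 0.3 kcal/mol of a difference; the counts compare one setting with the other and give no verdict on either level.

Held against that rule, this pair's difference changes by 0.7 kcal/mol, within the rule's 1.0 kcal/mol; the trifluoromethyl member stays the lower member, at B3LYP/def2-SVP and at B3LYP-D3(BJ)/def2-SVP.

How often such an estimate holds was counted on some computed cases of the class; for further cases it may hold less often.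

With the geometries unchanged, a better level, ωB97M-V/def2-TZVP, gives reaction energies of -64.9 kcal/mol for the trifluoromethyl member and -62.0 kcal/mol for the dimethoxymethyl member.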